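The bonds we have to make and break stand in this drawing: `c1(O[C@@H]2c3ccccc3[C@H]([N:8](C)C(C)C)C2)ccccc1C.[CH3:3][Br:1]>>c1ccc2c([C@H]([N+:8](C(C)C)(C)[CH3:3])C[C@@H]2Oc2ccccc2C)c1.[Br-:1]`. N8-C3 has to form and C3-Br1 has to break. In kind, the step is a substitution of halide by a tertiary amine. Let us go through the two sides. In the substrate N8 carries a methyl group, an isopropyl group and a ring carbon; in the bromomethane C3 carries Br1. In the product N8 bears four carbons and a formal positive charge, and Br1 stands alone as bromide.

Between these two sides lies one saddle point, and we have questions about it. How high is it? What happens to that height when we change the kind of energy we quote? And from where do we count it?

We need a convention on the board: gas-phase electronic energy is meant, measured from the isolated molecules, if nothing else is said. A neural network potential named OrbMol v2 supplied both energies and geometries. With that agreed, the computation finds a barrier that comes to 22.7 kcal/mol above the separated molecules, in electronic energy. The path started from one starting conformer.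

Treating low modes after Grimme means giving each vibration an entropy between that of a harmonic oscillator and that of a free rotor, the nearer to the rotor the softer the vibration, while zero-point energy and enthalpy stay harmonic. On the scale of free energy (298 K and 1 atm, low modes after Grimme), the barrier counted from the isolated molecules lies 14.4 kcal/mol higher than in electronic energy. For the saddle point we now write a barrier that comes to 37.1 kcal/mol above the separate molecules, in free energy.

Now the count itself. Our two partners offer a second zero, the minimum on the reactant side, and we return to electronic energy for it. Here we have a barrier that comes to 27.8 kcal/mol above the partners' complex, in electronic energy. The electronic barrier is 5.1 kcal/mol higher from the two partners' complex than from the isolated molecules. The free-energy counterpart is a barrier that comes to 30.8 kcal/mol above the complex of the two partners, in free energy. The potential approximates ωB97M-V with def2-TZVPD.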